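The case turns on a small ring with one substituent. The reactant `O=c1onc(-c2ccc(-c3cccnc3)nc2)o1` has a five-membered ring of two carbons, two oxygens and one nitrogen. In the labelled form `O=[c:1]1[o:6][n:8][c:4](-[c:7]2ccc(-c3cccnc3)nc2)[o:2]1`, C1 carries the exocyclic carbonyl oxygen and is bonded to O6 and O2. N8 stands between O6 and C4, and C4 is bonded to O2. C4 also carries a pyridine ring through C7, and that ring bears a second pyridine ring on the carbon next to its own nitrogen. The step as drawn is `O=[c:1]1[o:6][n:8][c:4](-[c:7]2ccc(-c3cccnc3)nc2)[o:2]1>>O=[C:1]=[O:6].c1cncc(-c2cc[c:7]([N:8]=[C:4]=[O:2])cn2)c1`.

As drawn, from left to right, this step is a loss of carbon dioxide from a dioxazolone to an isocyanate (the Lossen type).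

Reading across the arrow, N8-O6, C1-O2 and C7-C4 break and C7-N8 forms. The pyridine ring thereby moves from C4 to N8. C4-O2 rises to a double bond in the isocyanate, and O6-C1 rises to a double bond in carbon dioxide.

From the structures one would expect N8-O6 to be the weak link that starts the decomposition. The forecaster pictured C7 pushing into a nitrogen growing electron-deficient as that bond stretched. It reasoned that the pyridine ring should be a slightly less willing donor than a plain phenyl group. The forecaster reasoned that the barrier should pay for stretching several bonds at once, including the carbon-carbon bond. The forecaster judged carbon dioxide and the conjugated isocyanate to be very stable products. It expected the reaction energy to be negative on that account, with the weak nitrogen-oxygen bond gone as well.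

How high, then, is the climb? Barriers are counted from the reactant at its lowest located minimum; unless something else is named they are given in electronic energy, in the gas phase, at ωB97M-V/def2-TZVP//B3LYP-D3(BJ)/def2-SVP. The calculation gives a barrier in electronic energy above the reactant at its lowest located minimum at ωB97M-V/def2-TZVP//B3LYP-D3(BJ)/def2-SVP in the gas phase that comes to 44.6 kcal/mol. Concerning the height of this saddle point, the blind forecast of 32.0 kcal/mol for the barrier in electronic energy above the reactant at its lowest located minimum at ωB97M-V/def2-TZVP//B3LYP-D3(BJ)/def2-SVP in the gas phase lies 12.6 kcal/mol under the calculated value.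

The structures of the stationary points can stay fixed while the energy is evaluated anew. On the geometries optimised at B3LYP-D3(BJ)/def2-SVP, the saddle point's and those of the minima on both sides, the barrier in electronic energy above the reactant at its lowest located minimum in the gas phase comes to 41.9 kcal/mol at B3LYP-D3(BJ)/def2-SVP, 52.4 kcal/mol at M06-2X/6-31G(d), 49.4 kcal/mol at PBE0-D3(BJ)/def2-SVP and 44.6 kcal/mol at ωB97M-V/def2-TZVP. Measured against the geometry's own level, going from B3LYP-D3(BJ)/def2-SVP to M06-2X/6-31G(d)//B3LYP-D3(BJ)/def2-SVP, in electronic energy in the gas phase, raises the barrier, counted from the reactant at its lowest located minimum, by 10.5 kcal/mol. The second comparison runs the same way: going from B3LYP-D3(BJ)/def2-SVP to PBE0-D3(BJ)/def2-SVP//B3LYP-D3(BJ)/def2-SVP, in electronic energy in the gas phase, raises the barrier, counted from the reactant at its lowest located minimum, by 7.5 kcal/mol.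

Continuum media come last, beginning with the polar one. Going from the gas phase to a conductor-like polarizable continuum model of acetonitrile at B3LYP-D3(BJ)/def2-SVP, in electronic energy, moves the barrier, counted from the reactant at its lowest located minimum, by 0.2 kcal/mol, which counts as about the same, and going from the gas phase to the SMD (solvation model based on density) continuum model of acetonitrile at B3LYP-D3(BJ)/def2-SVP, in electronic energy, moves the barrier, counted from the reactant at its lowest located minimum, by 0.3 kcal/mol, which counts as about the same. The pair for the other medium reads alike in form: going from the gas phase to a conductor-like polarizable continuum model of toluene at B3LYP-D3(BJ)/def2-SVP, in electronic energy, moves the barrier, counted from the reactant at its lowest located minimum, by 0.1 kcal/mol, which counts as about the same, and going from the gas phase to the SMD (solvation model based on density) continuum model of toluene at B3LYP-D3(BJ)/def2-SVP, in electronic energy, moves the barrier, counted from the reactant at its lowest located minimum, by 0.1 kcal/mol, which counts as about the same.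

What remains is where the step leads. The path ends with a reaction energy of -41.3 kcal/mol in electronic energy between the minima at the two ends of the path at ωB97M-V/def2-TZVP//B3LYP-D3(BJ)/def2-SVP in the gas phase. The same minima also carry a reaction energy of -46.6 kcal/mol in electronic energy between the minima at the two ends of the path at B3LYP-D3(BJ)/def2-SVP in the gas phase. The step also comes with a reaction energy of -38.5 kcal/mol in electronic energy between the separate, relaxed molecules of the two sides at ωB97M-V/def2-TZVP//B3LYP-D3(BJ)/def2-SVP in the gas phase. The blind forecast of -65.0 kcal/mol for the reaction energy in electronic energy between the separate, relaxed molecules of the two sides at ωB97M-V/def2-TZVP//B3LYP-D3(BJ)/def2-SVP in the gas phase lies 26.5 kcal/mol under the calculated value.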